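Student: How does this open-chain amide close to a four-membered ring, and where along the way does the energy peak?

Start with what the drawing shows. The reactant is `C/[C:1]([C:7](N)=[O:5])=[CH:6]\N`. C1 carries a methyl group and is joined to two reacting carbons. One is C7, the amide carbon, which bears an amino group and the carbonyl oxygen O5. The other is C6, which bears one hydrogen and an amino group of its own. The product is `C[C:1]1=[C:7](N)[O:5][C@H:6]1N`, a ring of four atoms made of C1, C7, O5 and C6. To get there, C6-O5 forms. C1-C6 drops to a single bond, C7-C1 rises to a double bond, and C7-O5 drops to a single bond. Nothing is cleaved outright, and the reacting atoms at the transition state make up that same ring of four.

What would one expect from the structures alone? A forecaster reasoned that only one bond is made and none is cut, so the changes should run through a single transition state as one event. It reasoned that the amino group on C6 and the amide group would stabilise the open chain through their conjugation, and that this stabilisation would have to be given up on closure. The forecaster thought that the small unsaturated ring would be costly and that the amide conjugation would be gone in the product, so the closure should be markedly uphill. From that the forecaster inferred that the transition state should lie late, close to the product geometry. The forecaster argued that poor overlap in a small ring would make the barrier high, and that the stabilised reactant would add to the cost.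

Now walk the path. Two conventions come before the numbers: what follows is electronic energy at B3LYP-D3(BJ)/def2-SVP in the gas phase wherever nothing else is named, with each barrier counted from the minimum at the reactant end of the path; and the charges are IAO charges and the bond orders are of Wiberg's kind, in the IAO basis.

The thing to watch is the gap between the carbonyl oxygen and the carbon it must reach. The calculation finds that 2% into the stretch of the path in which the bonds change, the electronic energy at B3LYP-D3(BJ)/def2-SVP in the gas phase stands at 30.3 kcal/mol above the minimum at the reactant end of the path; C6-O5 is 2.34 Å long (bond order 0.08).

Next, look at the same contact beyond the middle of the stretch. There the calculation gives this: 74% into that stretch the energy stands at 43.5 kcal/mol; C6-O5 is 1.80 Å long (bond order 0.55).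

Where between these does the new bond pass its midpoint, and where is the summit? In the calculation, C6-O5 reaches half of its change at 57% of the stretch of the path in which the bonds change, and the transition state comes at 63% of that stretch.

How high is that summit? The calculation gives a barrier of 44.0 kcal/mol in electronic energy above the minimum at the reactant end of the path at B3LYP-D3(BJ)/def2-SVP in the gas phase. On the same geometries, the second method gives a barrier of 42.3 kcal/mol in electronic energy above the minimum at the reactant end of the path at ωB97M-V/def2-TZVP//B3LYP-D3(BJ)/def2-SVP in the gas phase.

That leaves the three guesses to settle. On the height: the blind forecast of 38.0 kcal/mol for the barrier in electronic energy above the minimum at the reactant end of the path at B3LYP-D3(BJ)/def2-SVP in the gas phase came out 6.0 kcal/mol too low. On the place of the summit: the blind forecast that the transition state would be late does not hold: judged by how far the bond changes have come, the transition state is central. On the course of the bond changes: the forecast that the path would run in one stage holds: along the path the bonds change in one stage.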